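Let us read the board together: `COC(=O)C[N+:2](=[CH2:1])[O-:7].COC(=O)OC[C:5]#[CH:9]>>COC(=O)C[N:2]1[CH2:1][CH:9]=[C:5](COC(=O)OC)[O:7]1`. In the nitrone `[CH2:1]=[N+:2]([O-:7])CC(=O)OC`, N2 carries a methylene with an ester group, O7 sits on N2, and C1 is a bare methylene end. In the alkyne `[CH:9]#[C:5]COC(=O)OC`, C9 carries a hydrogen and C5 carries a methylene, and that methylene holds the methoxycarbonyloxy group. Two bonds form, C1-C9 and O7-C5, and the ring they close in the drawn product has five atoms. Now we make our one change: the 3-furyl group takes the place of the methoxycarbonyloxy group, which gives `[CH:9]#[C:5]Cc1ccoc1`. The nitrone stays as it was. The group we change sits one atom away from C5, on the methylene, and C5 is an atom of a forming bond.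

What could one foresee from the drawings? The forecaster reasoned that the filled orbital of the nitrone would pair with the empty orbital of the alkyne. It expected a more electron-poor alkyne to ease the approach. It reasoned that the oxygen of the methoxycarbonyloxy group would pull electron density through the saturated carbon away from the alkyne. It thought that the 3-furyl group would leave the alkyne essentially neutral. It expected the effect to be purely inductive. The forecaster concluded that the methoxycarbonyloxy member would have the lower barrier, and it guessed the size of the gap as well.

What follows is electronic energy at ωB97M-V/def2-TZVP on geometries from B3LYP-D3(BJ)/def2-SVP in the gas phase, with each barrier counted from the separated molecules, wherever nothing else is named. On the order of the two members, the blind forecast that the methoxycarbonyloxy member would have the lower barrier holds: the barrier in electronic energy above the separated molecules at ωB97M-V/def2-TZVP//B3LYP-D3(BJ)/def2-SVP in the gas phase for the methoxycarbonyloxy member, 5.4 kcal/mol, is lower than that for the 3-furyl member, 8.3 kcal/mol. The blind forecast of 1.3 kcal/mol for the gap by which the methoxycarbonyloxy member would lie below the other, both barriers taken in electronic energy above the separated molecules at ωB97M-V/def2-TZVP//B3LYP-D3(BJ)/def2-SVP in the gas phase, came out 1.6 kcal/mol too small, which counts as a hit. Across the pair, the barrier in electronic energy above the separated molecules at ωB97M-V/def2-TZVP//B3LYP-D3(BJ)/def2-SVP in the gas phase of the 3-furyl member lies 2.9 kcal/mol above that of the methoxycarbonyloxy member.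

Now we go to the two transition states. Charges are IAO charges and bond orders are Wiberg bond orders in the IAO basis, at B3LYP-D3(BJ)/def2-SVP. The group stands one atom from C5, and the bond to ask about now is O7-C5. The methoxycarbonyloxy member shows an O7-C5 distance of 2.19 Å at the transition state of the methoxycarbonyloxy member, and the 3-furyl member shows an O7-C5 distance of 2.22 Å at the transition state of the 3-furyl member. Staying on the atom next to the change, we find 0.01 e on C5 at the transition state of the methoxycarbonyloxy member, beside 0.03 e on C5 at the transition state of the 3-furyl member. At the oxygen end of that bond, the charge on O7 at the transition state of the 3-furyl member, -0.47 e, is more negative than that at the transition state of the methoxycarbonyloxy member, -0.44 e. Then we turn to the other forming bond, at the far end of the alkyne, and the two members are about the same in the C1-C9 distance, the charge on C1 and the charge on C9, all at the transition state. Along the path, the transition state is early in both members. For the ring products, the reaction energy in electronic energy between the separate, relaxed molecules of the two sides at ωB97M-V/def2-TZVP//B3LYP-D3(BJ)/def2-SVP in the gas phase for the methoxycarbonyloxy member, -57.5 kcal/mol, and that for the 3-furyl member, -56.8 kcal/mol, are about the same. We take one more look at the barriers, and the barrier in electronic energy above the separated molecules at B3LYP-D3(BJ)/def2-SVP in the gas phase for the 3-furyl member, 1.6 kcal/mol, is higher than that for the methoxycarbonyloxy member, -0.9 kcal/mol.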